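Let us put the step on the board: `O(c1ccc(/C=C/[C:4](=[CH:2]/C(C)=O)[O:7][CH2:8][CH:1]=[CH2:3])cc1OC)Cc1ccccc1>>COc1cc(/C=C/[C:4]([C@@H:2]([CH2:3][CH:1]=[CH2:8])C(C)=O)=[O:7])ccc1OCc1ccccc1`. The forecaster reasoned that a single cyclic transition state should carry the whole change. As drawn, the step is the Claisen rearrangement of an allyl enol ether.

We read the drawing together. In the reactant O7 joins C4 to the allyl chain of C8, C1 and C3, and C4 is double-bonded to C2, which carries an acetyl group. C4 also carries the styryl group. In the product C3-C2 is a new bond and C8-O7 is lost. C4-C2 becomes single and O7-C4 rises to a double bond. C1-C8 becomes a double bond and C3-C1 turns into a single bond.

How high should the barrier be? The forecaster reasoned from the parent allyl vinyl ether and weighed the substituents against it. The forecaster argued that the acetyl group on C2 should stabilise the reactant through push-pull conjugation and make C2 a poorer nucleophile; that should raise the barrier. It reasoned that the same group should make the departing oxygen fragment delocalised and enolate-like, so the carbon-oxygen bond should break more easily. It argued that the styryl group on C4 and its aryl ring should help that fragment too. The forecaster judged that these effects should roughly cancel and leave the barrier slightly lowered.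

And the two bonds at the transition state? The forecaster expected C8-O7 to be strongly stretched because the better leaving fragment should push it further. It expected C3-C2 to be long because the delocalised C2 should be a weak nucleophile and the allyl fragment should be only weakly held.

Now we turn to the numbers. A neural network potential named OrbMol v2 yielded the energies and coordinates. Numbers mean gas-phase electronic energy, measured from the minimum at the start of the path, where nothing else is named.

For the height of this step, the computation returns a 24.5 kcal/mol barrier. The blind forecast of 27.0 kcal/mol for the barrier came out 2.5 kcal/mol too high. Next comes a reaction energy that comes to -20.4 kcal/mol from the first minimum to the last. The barrier comes from one initial conformer.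

Let us look at the bonds. GFN2-xTB gave the Wiberg bond orders. Around C4, the saddle point shows a C4-C2 bond order of 1.37 at the saddle point and an O7-C4 bond order of 1.36. In the allyl chain, we read a C1-C8 bond order of 1.38 and a C3-C1 bond order of 1.54.

We take the bond to oxygen now. The saddle point has a C8-O7 bond order of 0.44. In the reactant we see a C8-O7 distance of 1.44 Å at the reactant end, and the computed saddle point has C8-O7 at 1.91 Å in the transition structure. The guess of 2.05 Å for C8-O7 lay 0.14 Å too long.

That leaves the new bond. The saddle point carries a C3-C2 bond order of 0.31. The product has a C3-C2 length of 1.54 Å in the path's last minimum, and the saddle point has C3-C2 at 2.26 Å at the saddle point. The forecast of 2.35 Å for C3-C2 was 0.09 Å too long. The potential stands in for ωB97M-V in def2-TZVPD. The energy of the saddle point was lowered by three tenths of a kcal/mol, to agree with DFT on related steps.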